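What did the forecaster have to work with? It saw the structures, the bonds that change, the level and the medium, and it saw no number from the calculation. The reaction as drawn is `c1c(cc(CS[CH:5][c:6]2ccccc2)cc1)OC.C(#N)[CH:4]=[CH2:9]>>c1c[c:6]([C@@H:5]([CH2:9][CH:4]C#N)SCc2cc(ccc2)OC)ccc1`. In kind, the step is an attack of a carbon radical on an alkene bearing an acceptor group. In the substrate, C5 carries one hydrogen and is bonded to sulfur and to the ring carbon C6. In the acrylonitrile, C4 bears the cyano group and C9 is the methylene end of the double bond. C5-C9 forms, and C9-C4 becomes single. Two things have to be known: how high the barrier stands, and how long C5-C9 is at the transition state.

The forecaster reasoned that the phenyl ring and the sulfur would strongly stabilise the radical at C5. It expected that stabilisation to be largely lost on addition. The forecaster thought the cyano group would stabilise the new radical only moderately. It concluded that the step should be only modestly exothermic, with a real barrier. The forecaster also reasoned that polar charge transfer from the radical to the alkene should lower the barrier appreciably. It judged that drawing the partners into a bound transition state would add some free energy to the electronic barrier. The forecaster expected the forming bond to be long at the transition state, and it reasoned that the reduced exothermicity should shift that point slightly later than for simple alkyl radicals.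

What is the ground for any energy here? In short, the measure is gas-phase free energy (298 K, 1 atm, low modes after Grimme), from the complex of the two partners. OrbMol v2 (a neural network potential) gave structures and energies.

How high, then, is the climb? For this addition the calculation returns a barrier of 15.3 kcal/mol. The blind forecast of 13.0 kcal/mol for the barrier was 2.3 kcal/mol too low. The barrier starts from a single conformer and arrangement of the partners, and a lower one is not ruled out.

What does the step return overall? The two minima differ by a -5.9 kcal/mol reaction energy, between the minima at either end.

Next come the structures, and the bonds around the new link need checking one at a time. The former double bond shows C9-C4 of length 1.33 Å at the start of the path, C9-C4 at 1.37 Å in the transition state and C9-C4 at 1.49 Å at the path's product end. The link from the radical carbon to the ring shows C5-C6 of length 1.42 Å at the path's start, C5-C6 at 1.46 Å in the transition state and C5-C6 at 1.51 Å at the product end of the path.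

That leaves the new bond, the one distance the forecaster committed to. The calculation returns C5-C9 of length 1.55 Å at the path's end and C5-C9 at 2.15 Å in the transition structure. The forecast of 2.27 Å for C5-C9 turned out 0.12 Å too long. The potential was trained to match ωB97M-V/def2-TZVPD.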